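Both paths in this case begin from the same pair of molecules, `CC/[CH:8]=[N+:2](/C)[CH2-:7]` and `OC[C:6]#[CH:5]`. The nitrogen compound carries at N2 a methyl group and the formal positive charge, and N2 stands between C8, which bears an ethyl group and one hydrogen, and C7, a methylene end with the formal negative charge. The alkyne has its triple bond between C6 and C5, with a hydroxymethyl group on C6 and a hydrogen on C5. Both paths join C8 and C7 to the two carbons of that triple bond, and on each of them two new carbon-carbon bonds form in the same step. Each product contains a ring of five atoms: C8, N2, C7, C6 and C5. In each product C8-N2 drops to a single bond, and the link between C6 and C5 is left as the double bond of the ring. C7 stays a methylene group, C8 keeps its ethyl group and its hydrogen, and N2 keeps its methyl group and ends up neutral.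

The fork lies in the pairing of the ends. On the substituted carbon at substituted carbon path, drawn as `CC/[CH:8]=[N+:2](/C)[CH2-:7].OC[C:6]#[CH:5]>>CC[C@H:8]1[N:2](C)[CH2:7][CH:5]=[C:6]1CO`, C8-C6 and C7-C5 form, which gives `CC[C@@H:8]1[C:6](CO)=[CH:5][CH2:7][N:2]1C`, with the hydroxymethyl group on the ring carbon next to C8. On the substituted carbon at unsubstituted carbon path, drawn as `CC/[CH:8]=[N+:2](/C)[CH2-:7].OC[C:6]#[CH:5]>>CC[C@@H:8]1[N:2](C)[CH2:7][C:6](CO)=[CH:5]1`, C8-C5 and C7-C6 form, which gives `CC[C@H:8]1[CH:5]=[C:6](CO)[CH2:7][N:2]1C`, with that group on the ring carbon next to C7.

What lengths do the new bonds have at each saddle point, and is one of a pair the shorter? What barrier does each path have? Does the pairing of the ends leave any mark on the two transition states?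

Take the pairing of C8 with C6 and of C7 with C5 as the starting case. Here, C8-C6 at the transition state of the substituted carbon at substituted carbon path, 2.54 Å, and C7-C5, 2.52 Å, are about the same. For the alternative pairing, C8-C5 at the transition state of the substituted carbon at unsubstituted carbon path, 2.50 Å, is shorter than C7-C6, 2.55 Å.

With both saddle points in hand, the energies come next. Unless something else is named, an energy here is an electronic energy at ωB97M-V/def2-TZVP on geometries from B3LYP-D3(BJ)/def2-SVP in the gas phase and a barrier is counted from the separated molecules. For the two paths, the barrier in electronic energy above the separated molecules at ωB97M-V/def2-TZVP//B3LYP-D3(BJ)/def2-SVP in the gas phase on the substituted carbon at substituted carbon path, -0.3 kcal/mol, and that on the substituted carbon at unsubstituted carbon path, -0.3 kcal/mol, are about the same. Put as a single gap, the barrier in electronic energy above the separated molecules at ωB97M-V/def2-TZVP//B3LYP-D3(BJ)/def2-SVP in the gas phase of the substituted carbon at unsubstituted carbon path and that of the substituted carbon at substituted carbon path lie 0.0 kcal/mol apart, which counts as about the same. On that gap, the substituted carbon at substituted carbon path and the substituted carbon at unsubstituted carbon path lie too close to name a winner.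

What can be said of the saddle points themselves? Their position along the path is one question, and here the transition state is early in both paths. The balance between the two new bonds is another. The bond orders are of Wiberg's kind, in the IAO basis, at B3LYP-D3(BJ)/def2-SVP. Taking the two pairings in turn, at the transition state of the substituted carbon at substituted carbon path, C7-C5 and C8-C6 are about equally far along, and at the transition state of the substituted carbon at unsubstituted carbon path, C8-C5 and C7-C6 are about equally far along. The two paths are about the same in the mean share of their change in bond order that the two forming bonds have made and the synchronicity, all at the transition state.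

What still differs is the connectivity as drawn: in one product the carbon bearing the hydroxymethyl group is joined to C8, in the other to C7. How do those two products compare in energy? The reaction energy in electronic energy between the separate, relaxed molecules of the two sides at ωB97M-V/def2-TZVP//B3LYP-D3(BJ)/def2-SVP in the gas phase on the substituted carbon at substituted carbon path, -87.7 kcal/mol, and that on the substituted carbon at unsubstituted carbon path, -87.6 kcal/mol, are about the same. One further comparison uses the energies from the geometry calculation itself. There, the barrier in electronic energy above the separated molecules at B3LYP-D3(BJ)/def2-SVP in the gas phase on the substituted carbon at substituted carbon path, -3.1 kcal/mol, and that on the substituted carbon at unsubstituted carbon path, -3.1 kcal/mol, are about the same.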